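The forecaster saw only the drawn structures, the list of bonds that change, the level and the medium; no energy, length or bond order from the calculation was at hand. The reaction is `CC(=O)[C:4](N)=[O:3].C[O:7][CH3:2]>>CC(=O)[C:4](N)([O:3][CH3:2])[O:7]C`. As drawn, partner A is `CC(=O)[C:4](N)=[O:3]`, which bears O3 and C4, and partner B is `C[O:7][CH3:2]`, which bears C2 and O7. O7-C4 forms, C2-O3 forms, C2-O7 breaks, and C4-O3 drops to a single bond. C4 ends with four single bonds, to the amino nitrogen, to the acetyl carbon and to two methoxy oxygens. The four reacting atoms C4, O3, C2 and O7 make up a ring of four atoms at the transition state.

The forecaster reasoned that a methyl group has to pass from one oxygen to another while the ether oxygen adds to the amide carbon. It thought that the amino group would make this carbonyl carbon reluctant to accept a nucleophile, and it thought that the neighbouring acetyl group would help somewhat. The forecaster argued that a neutral ether oxygen should be a poor leaving group and that the neutral product would carry no special stabilisation. A methyl transfer along a bent line inside a small cyclic arrangement was expected to add to the cost, so a very large climb was expected. The forecaster pictured the migrating methyl carbon roughly midway between the two oxygens, and both of its oxygen contacts were expected to be stretched to the same length. The forecaster inferred that the changing bonds would progress jointly and that the saddle point would therefore lie in the middle of the path.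

The geometry comes first. In the calculation, the path has a single stage, and the saddle point has a single imaginary frequency of 643i cm-1. The bond that has to open starts with C2-O7 measuring 1.41 Å at the reactant end of the path. The optimised saddle point shows C2-O7 measuring 1.98 Å at the transition state. The forecast of 2.00 Å for C2-O7 came out 0.02 Å too long, which counts as a hit. On the other side of the methyl carbon stands C2-O3 measuring 2.07 Å. On this contact, the forecast of 2.00 Å for C2-O3 came out 0.07 Å too short, which counts as a hit. Another side of the ring is O7-C4 measuring 1.58 Å.

How far have the bonds come at this point? For what comes next, charges are IAO charges and bond orders are Wiberg bond orders in the IAO basis, at B3LYP-D3(BJ)/def2-SVP. Among the forming bonds, O7-C4 has covered 71% of the way to its product bond order at the transition state, and C2-O3 has covered 43% of the way to its product bond order. For the breaking bond, C2-O7 has covered 56% of the way to its product bond order. The carbonyl bond appears as C4-O3 with a bond order of 1.21. Over the whole set, the three forming and breaking bonds have made 57% of their change in bond order on average. As to the place of the saddle point on the path, the blind forecast that the transition state would be central holds: the saddle point is central.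

What does it cost to reach this geometry? One convention applies to the energies: unless something else is named, an energy here is an electronic energy at ωB97M-V/def2-TZVP on geometries from B3LYP-D3(BJ)/def2-SVP in the gas phase, and a barrier is counted from the complex of the two partners. Splitting the climb between the two molecules, the 25.2 kcal/mol of electronic energy to distort partner A, the 64.1 kcal/mol of electronic energy to distort partner B and the electronic interaction energy of -18.4 kcal/mol between them add up to the barrier of 70.9 kcal/mol in electronic energy above the separated molecules at B3LYP-D3(BJ)/def2-SVP in the gas phase. Electron density moves as well: partner B has given up 0.19 e of charge at the transition state. Across the step the calculation gives a reaction energy in electronic energy between the minima at the two ends of the path at ωB97M-V/def2-TZVP//B3LYP-D3(BJ)/def2-SVP in the gas phase that comes to 11.8 kcal/mol. A second functional on the same structures yields a barrier of 84.1 kcal/mol in electronic energy above the complex of the two partners at M06-2X/def2-TZVP//B3LYP-D3(BJ)/def2-SVP in the gas phase. The climb itself comes out as a barrier of 79.9 kcal/mol in electronic energy above the complex of the two partners at ωB97M-V/def2-TZVP//B3LYP-D3(BJ)/def2-SVP in the gas phase. The blind forecast of 55.0 kcal/mol for the barrier in electronic energy above the complex of the two partners at ωB97M-V/def2-TZVP//B3LYP-D3(BJ)/def2-SVP in the gas phase came out 24.9 kcal/mol too low.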